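`C[C:1]#[N+:3][O-:4].COC[C:2]#[CH:7]>>COC[c:2]1[o:4][n:3][c:1](C)[cH:7]1`

`C[C:1]#[N+:3][O-:4].COB(OC)[C:2]#[CH:7]>>COB(OC)[c:2]1[o:4][n:3][c:1](C)[cH:7]1`

Each of the two reactions drawn here, read from left to right, is a 1,3-dipolar cycloaddition of a nitrile oxide to an alkyne.

One group differs between the two drawings, and it stands on C2 of the alkyne. The methoxymethyl member has a methoxymethyl group there, with a methylene carbon joining C2 to the ether oxygen. The dimethoxyboryl member has a dimethoxyboryl group there, joined to C2 through boron, and that boron carries two methoxy groups. Everything else in the drawings is identical. The nitrile oxide is the same molecule in both members: a methyl group on C1, a triple bond from C1 to N3, and O4 on N3, with a positive formal charge on N3 and a negative one on O4. Each alkyne has a triple bond between C2 and C7, and C7 is the terminal carbon, with one hydrogen. In both reactions two bonds form, C1-C7 and O4-C2, and no bond breaks as drawn. C2 is therefore itself a reacting atom, so the changed group sits directly on an atom that takes up a new bond. Each product is an isoxazole, a five-membered ring running O4, N3, C1, C7, C2 and back to O4. It has the methyl group on C1, hydrogen on C7 and the member's own group on C2.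

Each structure is the one optimised at B3LYP-D3(BJ)/def2-SVP, whatever the level of its energy; the two barriers have the same kind of zero: the separated molecules; at 1.0 kcal/mol or less a gap counts as too close to call; the barriers are given in electronic energy, in the gas phase.

At B3LYP-D3(BJ)/def2-SVP the barrier is 9.3 kcal/mol for the methoxymethyl member and 6.5 kcal/mol for the dimethoxyboryl member; between the two lies a gap of 2.8 kcal/mol, the dimethoxyboryl member being the lower.

For the methoxymethyl member the barrier at ωB97M-V/def2-TZVP is 13.3 kcal/mol, for the dimethoxyboryl member it is 11.7 kcal/mol; the gap is 1.6 kcal/mol, and the lower barrier is the dimethoxyboryl member's.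

With the change of level the methoxymethyl member's barrier moves by +4.0 kcal/mol and the dimethoxyboryl member's by +5.2 kcal/mol; taken as the dimethoxyboryl member's barrier less the methoxymethyl member's, the gap is -2.8 kcal/mol at B3LYP-D3(BJ)/def2-SVP and -1.6 kcal/mol at ωB97M-V/def2-TZVP, a move of 1.2 kcal/mol.

Over 244 counted pairs, made of 171 reactions of this class, barriers move by 4.2 kcal/mol in the median, gaps by 0.3 kcal/mol, each taken without its sign; in eight of ten pairs the gap moves by 0.8 kcal/mol at most; the order that is called at B3LYP-D3(BJ)/def2-SVP, in 130 pairs, stands at ωB97M-V/def2-TZVP in 113, is turned round in none and is too close to call in 17; the class's count takes in this pair too.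

As for a further pair of this class, what the gap is at B3LYP-D3(BJ)/def2-SVP serves as the estimate at ωB97M-V/def2-TZVP, and eight of ten stay within 0.8 kcal/mol of that; against a gap's 0.3 kcal/mol, a barrier's own median move is 4.2 kcal/mol: twice as much or more; what is counted is what the change of level does to a pair's gap, not the error of either level.

For this pair the gap's move is 1.2 kcal/mol: beyond the 0.8 kcal/mol that covers eight cases of ten; and the order stands: the lower barrier is the dimethoxyboryl member's at B3LYP-D3(BJ)/def2-SVP and at ωB97M-V/def2-TZVP.

How often such an estimate holds was counted on some computed cases of the class; for further cases it may hold less often.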